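`FC(F)(F)c1ccc([C:8]2=[CH:4][C@H:5]3O[C@@H:1]2[CH:9]=[CH:2]3)cc1`

Start with the drawing. The aryl ring with the trifluoromethyl group sits on C8, and C8 is double-bonded to C4. C1 and C5 each carry the ring oxygen; C1 is also joined to C8 and C9, and C5 to C4 and C2. C2 and C9 share the other double bond of the bicycle and bear only hydrogens, so the aryl group stands on neither of the bonds that break. The step as drawn: `FC(F)(F)c1ccc([C:8]2=[CH:4][C@H:5]3O[C@@H:1]2[CH:9]=[CH:2]3)cc1>>FC(F)(F)c1ccc(-[c:8]2[cH:4][cH:5]o[cH:1]2)cc1.[CH:2]#[CH:9]`. C5-C2 and C1-C9 break, C2 and C9 leave as acetylene, and the rest remains as the furan with its aryl group on C8.

As drawn, from left to right, this step is a retro-Diels-Alder loss of an alkyne from a 7-oxanorbornadiene to a furan.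

The forecaster argued that both breaking bonds must stretch at once before the furan ring offers any gain. That should set the height of the climb, and the electron-poor aryl group on C8 should reduce it only mildly. The forecaster concluded that forming the furan ring should make the step clearly exothermic.

Now the height of the climb, kind of energy by kind of energy. The level is ωB97M-V/def2-TZVP//B3LYP-D3(BJ)/def2-SVP in the gas phase and the energies are given in electronic energy, unless something else is named; a barrier is counted from the reactant at its lowest located minimum. The calculation finds a barrier in electronic energy above the reactant at its lowest located minimum at ωB97M-V/def2-TZVP//B3LYP-D3(BJ)/def2-SVP in the gas phase that comes to 41.6 kcal/mol. On that height: the blind forecast of 31.0 kcal/mol for the barrier in electronic energy above the reactant at its lowest located minimum at ωB97M-V/def2-TZVP//B3LYP-D3(BJ)/def2-SVP in the gas phase lies 10.6 kcal/mol under the calculated value.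

Next kind along, with the vibrational ground state counted in: the step shows a barrier in electronic energy with zero-point energy above the reactant at its lowest located minimum at ωB97M-V/def2-TZVP//B3LYP-D3(BJ)/def2-SVP in the gas phase that comes to 38.4 kcal/mol. For the same change on the geometry level, going from electronic energy to electronic energy with zero-point energy at B3LYP-D3(BJ)/def2-SVP in the gas phase lowers the barrier, counted from the reactant at its lowest located minimum, by 3.2 kcal/mol.

Enthalpy brings a barrier in enthalpy above the reactant at its lowest located minimum at ωB97M-V/def2-TZVP//B3LYP-D3(BJ)/def2-SVP in the gas phase that comes to 39.0 kcal/mol. Going from electronic energy to enthalpy at B3LYP-D3(BJ)/def2-SVP in the gas phase lowers the barrier, counted from the reactant at its lowest located minimum, by 2.6 kcal/mol.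

Then free energy, note to self, the number usually wanted. Here the step has a barrier in free energy (harmonic, 1 atm) above the reactant at its lowest located minimum at ωB97M-V/def2-TZVP//B3LYP-D3(BJ)/def2-SVP in the gas phase that comes to 37.7 kcal/mol. Going from electronic energy to free energy (harmonic, 1 atm) at B3LYP-D3(BJ)/def2-SVP in the gas phase lowers the barrier, counted from the reactant at its lowest located minimum, by 3.8 kcal/mol.

The treatment after Grimme gives each vibration an entropy between that of a harmonic oscillator and that of a free rotor, closer to the rotor the softer the vibration, while zero-point energy and enthalpy stay harmonic. That treatment yields a barrier in free energy (low modes after Grimme, 1 atm) above the reactant at its lowest located minimum at ωB97M-V/def2-TZVP//B3LYP-D3(BJ)/def2-SVP in the gas phase that comes to 37.8 kcal/mol.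

Last knob, the standard state: the harmonic treatment gives a barrier in free energy (harmonic, 1 M) above the reactant at its lowest located minimum at ωB97M-V/def2-TZVP//B3LYP-D3(BJ)/def2-SVP in the gas phase that comes to 37.7 kcal/mol, and the Grimme treatment gives a barrier in free energy (low modes after Grimme, 1 M) above the reactant at its lowest located minimum at ωB97M-V/def2-TZVP//B3LYP-D3(BJ)/def2-SVP in the gas phase that comes to 37.8 kcal/mol.

Finally, where the step leads. The path has a reaction energy in electronic energy between the minima at the two ends of the path at ωB97M-V/def2-TZVP//B3LYP-D3(BJ)/def2-SVP in the gas phase that comes to 13.3 kcal/mol. The geometry level gives a reaction energy in electronic energy between the minima at the two ends of the path at B3LYP-D3(BJ)/def2-SVP in the gas phase that comes to 10.6 kcal/mol. The separated products show a reaction energy in electronic energy between the separate, relaxed molecules of the two sides at ωB97M-V/def2-TZVP//B3LYP-D3(BJ)/def2-SVP in the gas phase that comes to 16.3 kcal/mol. The blind forecast of -22.0 kcal/mol for the reaction energy in electronic energy between the separate, relaxed molecules of the two sides at ωB97M-V/def2-TZVP//B3LYP-D3(BJ)/def2-SVP in the gas phase lies 38.3 kcal/mol under the calculated value.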